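Question: for the step `FC(F)(F)c1cccc([C:7]([CH:9]=[C:4]=[O:6])=[O:1])c1.C[C:2]#[C:3]C>>C[c:2]1[o:1][c:7](-c2cccc(C(F)(F)F)c2)[cH:9][c:4](=[O:6])[c:3]1C`, which bonds change, and how high is its barrier in each of the settings computed?

Two bonds have to form, O1-C2 and C4-C3, and no bond breaks; every other change is a change of bond order within the two reactants. One reactant, `[O:6]=[C:4]=[CH:9][C:7](=[O:1])c1cccc(C(F)(F)F)c1`, is an acylketene. In it C7 carries the aryl ring and a double bond to O1, a single bond joins C7 to C9, C9 carries one hydrogen and a double bond to C4, and C4 carries a double bond to O6. The other reactant, `C[C:2]#[C:3]C`, is an alkyne: C2 and C3 are its triply bonded carbons, and each bears a methyl group. The atoms O1, C7, C9 and C4 make up a chain whose two ends are O1 and C4. O1 bonds to C2 and C4 bonds to C3, so the chain and the two alkyne carbons close a ring.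

The product as drawn, `C[c:2]1[o:1][c:7](-c2cccc(C(F)(F)F)c2)[cH:9][c:4](=[O:6])[c:3]1C`, is a pyranone with a six-membered ring, read round as O1, C2, C3, C4, C9, C7. Around that ring the double bonds shift. O1-C7 drops to a single bond, C7-C9 rises to a double bond, and C9-C4 drops to a single bond. C2-C3 goes from a triple to a double bond. O6 stands on C4 on both sides of the arrow, drawn with a double bond each time. In the product C7 bears the aryl ring, C2 and C3 bear the methyl groups, and C9 keeps its hydrogen. All these changes belong to the same step, over a single saddle point. The height of that saddle point is the next question.

Energies are electronic, at B3LYP-D3(BJ)/def2-SVP; the barrier is counted from the complex of the two partners; each number in a solvent rests on single points at the gas-phase geometries and is set against the gas phase; 0.5 kcal/mol or less counts as about the same. For this step the calculation gives a barrier of 21.6 kcal/mol in the gas phase. For acetonitrile, the conductor-like model raises the barrier by 0.4 kcal/mol; SMD raises it by 0.4 kcal/mol: both count as about the same as in the gas phase. For toluene, the conductor-like model raises the barrier by 0.2 kcal/mol; SMD lowers it by 0.5 kcal/mol: both count as about the same as in the gas phase. In the conductor-like model the barrier comes out about the same in acetonitrile and in toluene: 0.2 kcal/mol apart. The trifluoromethyl group stands meta to the ring carbon that bears C7, and none of its bonds changes in the step. By charge is meant the IAO charge. The labelled atoms are O1 and C7 of the carbonyl group, C9, C4 and O6 of the ketene unit, and C2 and C3 of the alkyne; at them O1-C2 and C4-C3 form, C7-C9 rises to a double bond, O1-C7 and C9-C4 drop to single bonds, C2-C3 goes from a triple to a double bond, and O6-C4 is drawn double on both sides. At the transition state the labelled atoms bear about as much charge, signs aside, as at the reactant end of the path. In every 100 steps computed alike whose labelled atoms bear about as much charge, signs aside, at the transition state, acetonitrile in the conductor-like model lowers the barrier in 46, raises it in 18 and leaves it about the same in 36: this step belongs to the 36 with about the same barrier; in SMD acetonitrile leaves this step's barrier about the same.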